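`c1ccc([C:7]2=[CH:2][C:9](=[O:5])[C:1](=[O:6])[O:4]2)c(C2OCCO2)c1>>c1ccc([C:7]([CH:2]=[C:9]=[O:5])=[O:4])c(C2OCCO2)c1.[C-:1]#[O+:6]`

`CCCc1ccccc1[C:7]1=[CH:2][C:9](=[O:5])[C:1](=[O:6])[O:4]1>>CCCc1ccccc1[C:7]([CH:2]=[C:9]=[O:5])=[O:4].[C-:1]#[O+:6]`

As drawn, from left to right, either reaction is a loss of carbon monoxide from a furan-2,3-dione to an alpha-oxoketene.

The 1,3-dioxolan-2-yl member and the propyl member share one core: a five-membered ring of four carbons and one oxygen, with two adjacent carbonyl groups, one ring double bond and a benzene ring as substituent. Within that ring, O4 joins C1 to C7; C1 carries O6 and is bonded to C9, which carries O5; C9 is bonded to C2, and C2 is double-bonded to C7, the ring carbon that carries the benzene ring. In both reactions two bonds break, O4-C1 and C1-C9, and no new bond joins atoms that were apart. C1 leaves with O6 as carbon monoxide. In the same step C1-O6 rises to a triple bond, O4-C7 rises to a double bond, C2-C7 drops to a single bond and C9-C2 rises to a double bond. The organic product is an open-chain alpha-oxoketene: C7 is a ketone carbon bearing O4, and the chain runs on through C2 to C9, which ends in O5. The one group that is changed stands on the benzene ring, on the carbon adjacent to the ring carbon bonded to C7. In the 1,3-dioxolan-2-yl member it is a saturated five-membered ring with two oxygens, attached through the carbon between them; in the propyl member it is an unbranched chain of three carbons, attached through its end. That group lies three bonds from C7, on no atom that gains or loses a bond and next to none.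

The zero of both barriers is the reactant at its lowest located minimum; the numbers compared are electronic energies in the gas phase; one set of geometries, from B3LYP-D3(BJ)/def2-SVP, serves both levels; which barrier is the lower is said only for gaps over 1.0 kcal/mol. At M06-2X/def2-TZVP, the 1,3-dioxolan-2-yl member has a barrier of 30.6 kcal/mol and the propyl member one of 29.1 kcal/mol: the propyl member has the lower barrier, by 1.5 kcal/mol. At ωB97M-V/def2-TZVP the calculation gives 29.1 kcal/mol for the 1,3-dioxolan-2-yl member and 28.2 kcal/mol for the propyl member: 0.9 kcal/mol apart, and so too close to call. Going from M06-2X/def2-TZVP to ωB97M-V/def2-TZVP, the barrier of the 1,3-dioxolan-2-yl member moves by -1.5 kcal/mol, that of the propyl member by -0.9 kcal/mol; taken as the propyl member's barrier less the 1,3-dioxolan-2-yl member's, the gap is -1.5 kcal/mol at M06-2X/def2-TZVP and -0.9 kcal/mol at ωB97M-V/def2-TZVP, a move of 0.6 kcal/mol. Taking the counted pairs of the class together, 345 pairs of 238 reactions, a gap moves by 0.2 kcal/mol in the median where a barrier moves by 1.2 kcal/mol (sizes alone), and by 0.6 kcal/mol or less in eight pairs of ten; counted over the 196 pairs whose gap is called at M06-2X/def2-TZVP: the same order at ωB97M-V/def2-TZVP in 186, the other order in none, too close to call in 10; this pair is one of those counted. With a further pair of the class in view, the gap at M06-2X/def2-TZVP stands for the gap at ωB97M-V/def2-TZVP, give or take 0.6 kcal/mol in eight cases of ten; against a gap's 0.2 kcal/mol, a barrier's own median move is 1.2 kcal/mol: twice as much or more; these numbers leave aside how near either level comes to the truth. Here the gap moves by 0.6 kcal/mol, which is within the allowance of 0.6 kcal/mol; and the order that is called at M06-2X/def2-TZVP cannot be called at ωB97M-V/def2-TZVP.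

How often such an estimate holds was counted on some computed cases of the class; for further cases it may hold less often.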